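Start with the bonds to be made and broken in `CC(=O)[CH:5]=[N+:7]=[N-:1].C/[CH:9]=[N:6]/C>>CC(=O)[C@@H:5]1[N:7]=[N:1][N:6](C)[C@H:9]1C`. The step drawn here, read from left to right, is a 1,3-dipolar cycloaddition of a diazo compound to an imine. Two bonds have to form, C5-C9 and N1-N6. No bond breaks outright: every atom on the left of the arrow is still there on the right. Two other bonds give up order, for C5-N7 drops to a single bond and C9-N6 drops to a single bond. N7-N1 is drawn as a double bond on both sides of the arrow.

The diazo partner is a chain of three atoms attached to a ketone. C5 carries one hydrogen and an acetyl group and is double-bonded to N7. N7 bears the formal plus charge, and N1, the terminal nitrogen, bears the formal minus charge. The imine has a methyl group and one hydrogen on C9 and a methyl group on N6. So the carbon end of the diazo chain, C5, pairs with the imine carbon C9, and the terminal nitrogen N1 pairs with the imine nitrogen N6. At the saddle point the reacting atoms form a ring of five atoms, and the acetyl carbonyl group is s-trans to the reacting C5-N7 bond.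

The product has a new ring of five atoms, C5, N7, N1, N6 and C9, with three nitrogens in a row and no formal charges. C5 and C9 are now stereocentres, the one bearing the acetyl group and the other a methyl group, each with its hydrogen. N6 now has three single bonds, to its methyl group, to C9 and to N1. The carbon-oxygen double bond of the acetyl group appears unchanged.

On geometries from B3LYP-D3(BJ)/def2-SVP throughout: electronic energies in the gas phase, with barriers from the separated molecules. This step's barrier is 21.4 kcal/mol at B3LYP-D3(BJ)/def2-SVP and 24.3 kcal/mol at ωB97M-V/def2-TZVP: it moves by +2.9 kcal/mol. That move has a median of +3.2 kcal/mol in its class (46 steps computed alike) and runs from +1.9 kcal/mol to +4.0 kcal/mol in eight of ten: this step lies inside that span. For a next step of this class computed alike: add the class's median to the barrier at B3LYP-D3(BJ)/def2-SVP and allow for 1.3 kcal/mol: in eight of ten or more of these steps the sum lay that near the barrier at ωB97M-V/def2-TZVP. On this step itself 21.4 kcal/mol with the median added gives 24.6 kcal/mol, 0.3 kcal/mol from the 24.3 kcal/mol at ωB97M-V/def2-TZVP: within that allowance; taken as it is, the barrier at B3LYP-D3(BJ)/def2-SVP misses that at ωB97M-V/def2-TZVP by 2.9 kcal/mol; this step is one of the 46 steps counted.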